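Which bonds have to be made and broken in `CO[B:1](OC)[CH2:9]/[CH:5]=[CH:4]/Cl.FC(F)C[CH:2]=[O:7]>>CO[B:1](OC)[O:7][C@@H:2](CC(F)F)[C@@H:4](Cl)[CH:5]=[CH2:9]`? The step drawn here, read from left to right, is an allylboration of an aldehyde. Two bonds form, C4-C2 and B1-O7, and one bond breaks, C9-B1.

What does each molecule bring to these bonds? The boron compound `CO[B:1]([CH2:9]/[CH:5]=[CH:4]/Cl)OC` is a boronic ester: B1 carries two methoxy groups and the methylene carbon C9. C9, C5 and C4 make up a three-carbon chain, with boron at one end and chlorine at the other. C4 bears the chlorine and a hydrogen, and C5 is double-bonded to C4, with the chlorine and C9 drawn trans across that double bond. The aldehyde `[O:7]=[CH:2]CC(F)F` has its carbonyl group at C2 and O7, and C2 bears a hydrogen and a methylene group that ends in a difluoromethyl group.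

Which atoms do the new bonds join? C4, the chain end that bears the chlorine, binds the carbonyl carbon C2, and B1 binds the carbonyl oxygen O7.

What becomes of the remaining bonds? The C5-C9 bond rises to a double bond, the C4-C5 bond drops to a single bond, and the O7-C2 bond drops to a single bond.

What shape do the reacting atoms take at the saddle point? B1, O7, C2, C4, C5 and C9 form a ring of six atoms there, a chair.

What is new in the product `[CH2:9]=[CH:5][C@H:4](Cl)[C@H:2](CC(F)F)[O:7][B:1](OC)OC`? It is a borate ester, with O7 on B1 beside the two methoxy groups. C2 and C4 are now joined, and both are stereocentres, each drawn with a defined configuration. C4 keeps its chlorine, and C5 and C9 form a terminal double bond.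

Both barriers are electronic energies in the gas phase, counted from the complex of the two partners, on geometries from B3LYP-D3(BJ)/def2-SVP. Counted from the separated molecules this step's barrier at B3LYP-D3(BJ)/def2-SVP is 0.1 kcal/mol: the two first bind to a complex 13.1 kcal/mol below them, and it is from that complex that the climb to the saddle point starts; so the barriers here count from it. One caution: in a basis of this size each partner borrows the other's basis functions once the two are close, which lowers the complex and the transition state by a few kcal/mol against the separated molecules (basis-set superposition). This step's barrier is 13.2 kcal/mol at B3LYP-D3(BJ)/def2-SVP and 16.2 kcal/mol at ωB97M-V/def2-TZVP: it moves by +3.0 kcal/mol. The 112 steps of its class computed alike show +3.5 kcal/mol in the median for that change, eight of ten between +2.6 kcal/mol and +4.8 kcal/mol: this step lies inside that span. For a next step of this class computed alike: add the class's median to the barrier at B3LYP-D3(BJ)/def2-SVP and allow for 1.3 kcal/mol: in eight of ten or more of these steps the sum lay that near the barrier at ωB97M-V/def2-TZVP. For this step too the sum came within the allowance: 16.7 kcal/mol, 0.5 kcal/mol from its barrier at ωB97M-V/def2-TZVP; with nothing added the two barriers lie 3.0 kcal/mol apart; this step is one of the 112 steps counted.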